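`C=C/[CH:9]=[N+:2](/C)[CH2-:3].C[C:7]#[C:1]c1ncco1`

What actually happens to the atoms when these two molecules join into a ring?

Two bonds have to be made, C9-C7 and C3-C1, and the drawing has no bond that breaks outright: `C=C/[CH:9]=[N+:2](/C)[CH2-:3].C[C:7]#[C:1]c1ncco1>>C=C[C@H:9]1[N:2](C)[CH2:3][C:1](c2ncco2)=[C:7]1C`. Take your time over the labels, and read the left side one partner at a time. In `C=C/[CH:9]=[N+:2](/C)[CH2-:3]`, C9 carries a vinyl group and a hydrogen and is drawn double to N2. N2 bears a methyl group and the formal positive charge, and it is joined by a single bond to C3, a methylene end with the formal negative charge. In `C[C:7]#[C:1]c1ncco1`, C7 and C1 are joined by a triple bond; C7 carries a methyl group, and C1 carries a five-membered ring of carbon, nitrogen and oxygen atoms.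

Now the right side. C9, N2, C3, C1 and C7 stand in one five-membered ring, so C3 is bonded to C1 and C9 to C7. C9-N2 drops to a single bond, C7-C1 is drawn double there, and the two formal charges are gone.

As drawn, from left to right, this step is a 1,3-dipolar cycloaddition of an azomethine ylide to an alkyne.

For the numbers to come, unless the sentence names something else, read every energy as electronic energy at B3LYP-D3(BJ)/def2-SVP in the gas phase and every barrier as measured from the complex of the two partners. Also, by bond order is meant the Wiberg bond order in the IAO basis, by charge the IAO charge.

Look at the two pairs of atoms that have to bond, C9 with C7 and C3 with C1: once 3% of the stretch of the path in which the bonds change lies behind, the electronic energy at B3LYP-D3(BJ)/def2-SVP in the gas phase has come to 6.1 kcal/mol above the complex of the two partners; C9-C7 measures 2.90 Å (bond order 0.06), C3-C1 measures 2.77 Å (0.07).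

How high is the barrier between the complex and the ring?

The calculation finds a barrier that comes to 7.8 kcal/mol in electronic energy above the complex of the two partners at B3LYP-D3(BJ)/def2-SVP in the gas phase. Right beside it stands a barrier that comes to 7.5 kcal/mol in electronic energy above the complex of the two partners at ωB97M-V/def2-TZVP//B3LYP-D3(BJ)/def2-SVP in the gas phase.

Where on the path does the transition state lie?

The transition state comes at 28% of the stretch of the path in which the bonds change.

And how far have the changes in C9-C7 and C3-C1 and the other bonds come at that point?

Judged by how far the bond changes have come at the transition state, 18% on average (under 40% early, over 60% late), the transition state is early; the per cent of the stretch says where it lies on the way, which is another measure.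

As for the shape of the profile, the path runs in one stage.

Now look again at C9-C7 and C3-C1: once 100% of the stretch of the path in which the bonds change lies behind, the electronic energy at B3LYP-D3(BJ)/def2-SVP in the gas phase has come to 50.7 kcal/mol below the complex of the two partners; C9-C7 measures 1.60 Å (bond order 0.93), C3-C1 measures 1.56 Å (0.96).

The path goes on beyond the point at 100% of that stretch: the energy there is still 19.4 kcal/mol above the minimum at the product end of the path. For the whole step there is a reaction energy that comes to -70.1 kcal/mol in electronic energy between the minima at the two ends of the path at B3LYP-D3(BJ)/def2-SVP in the gas phase.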